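The groups on and next to the reacting atoms can be read from the drawn reaction, `C[C@H](c1ccc(Br)cc1)[CH:5]=[O+:1][BH3-:3]>>C[C@H](c1ccc(Br)cc1)[CH2:5][O:1][BH2:3]`: boron B3 bears H3 and two further hydrogens, and carbon C5 bears one hydrogen and stands next to a stereocentre with a methyl group and a para-bromophenyl group. As drawn, from left to right, this step is a hydride shift from boron to carbon in the Lewis adduct of a borane and a carbonyl compound. The left side is one molecule, `[BH3-:3][O+:1]=[CH:5][C@H](C)c1ccc(Br)cc1`, in which the aldehyde oxygen O1 is doubly bonded to C5 and singly bonded to B3. Its formal charges are drawn as plus on O1 and minus on B3. The right side is again one molecule, `[BH2:3][O:1][CH2:5][C@H](C)c1ccc(Br)cc1`, an alkoxyborane in which O1 carries no formal charge and B3 carries none either. One bond is new on the product side, H3-C5, and one is gone, B3-H3. The hydrogen H3 is therefore the atom that changes partners, from boron to carbon. C5-O1 drops to a single bond. B3 has four bonds on the left and three on the right, two of the three to hydrogen. C5 has three neighbours on the left and four on the right. With H3 in place, C5 is a methylene carbon, and it is no stereocentre.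

The two reaction energies told here are taken between the reactant and the product, each at its lowest located minimum, as the product side's energy less the reactant side's; the geometries, the harmonic frequencies and the energies all come from one level, B3LYP-D3(BJ)/def2-SVP in the gas phase; throughout this class one molecule becomes another; 298.15 K, every species an ideal gas at 1 atm. A correction of +3.4 kcal/mol leads from this step's reaction energy of -38.1 kcal/mol in electronic energy to -34.7 kcal/mol in free energy. The number of molecules stays the same, so translation and nearly all rotation carry over: the entropy term alone comes to +1.1 kcal/mol; beside the entropy term stands +2.3 kcal/mol of zero-point energy and thermal enthalpy. For the 14,077 computed steps of whatever class in which one molecule becomes another, the largest with 26 non-hydrogen atoms, the corrections have their median at 0.0 kcal/mol; -1.7 kcal/mol to +2.8 kcal/mol holds four in five; a step of an unknown class can go by its electronic reaction energy alone, give or take 2.8 kcal/mol. In this class by itself 253 steps are counted: a median correction of +2.8 kcal/mol, with four in five from +1.7 kcal/mol to +3.7 kcal/mol; the step told here stands inside that range. With the class known, add 2.8 kcal/mol to a further step's electronic reaction energy to get the one in free energy, with a margin of 1.1 kcal/mol, that range's farthest reach from its median; a margin here is on the correction alone, not on the reaction energy's own accuracy. Worked on this step, the rule by the count of molecules keeps -38.1 kcal/mol; computed: -34.7 kcal/mol; 3.4 kcal/mol apart, outside the count's margin of 2.8 kcal/mol. With the class's median instead, -38.1 kcal/mol plus 2.8 kcal/mol makes -35.3 kcal/mol, 0.6 kcal/mol away from the computed -34.7 kcal/mol, inside the class's margin of 1.1 kcal/mol; on this step the class's rule is the closer of the two.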